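`F[CH:1](F)[N+:7]#[C-:8]`

Two fluorines and one hydrogen sit on C1, the carbon at one end of the reacting atoms; next to it stands N7, and beyond N7 the bare terminal carbon C8. The reaction as drawn is `F[CH:1](F)[N+:7]#[C-:8]>>F[CH:1](F)[C:8]#[N:7]`. As drawn, from left to right, this step is a rearrangement of an isocyanide to a nitrile.

On the left stands difluoromethyl isocyanide. C1 has four single bonds: to the two fluorines, to the hydrogen and to N7. N7 has two neighbours, C1 and C8, and carries the formal positive charge. C8 has one neighbour, N7, and carries the formal negative charge. The two charges cancel, so the molecule is neutral overall. C8 bears no substituent at all, and there is no ring anywhere in the drawing. Three atoms make up the reacting chain: C1, N7 and C8.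

One bond forms and one breaks. C1-C8 forms, a carbon-carbon bond that the left side does not have. C1-N7 breaks. C1 therefore exchanges one neighbour for another, nitrogen for carbon. C8-N7 is drawn as a triple bond on both sides of the arrow. The two carbon-fluorine bonds and the carbon-hydrogen bond at C1 stand on both sides as well. Nothing enters and nothing leaves: one molecule goes in and one comes out, with the same atoms, so the two sides are isomers.

In the product, difluoroacetonitrile, C8 bears C1 and N7, N7 is the terminal atom, and the formal charges are gone.

Geometries from B3LYP-D3(BJ)/def2-SVP; on them electronic energies in the gas phase, barriers from the reactant at its lowest located minimum. From B3LYP/def2-SVP to B3LYP-D3(BJ)/def2-SVP this step's barrier goes from 49.3 kcal/mol to 49.2 kcal/mol: by -0.1 kcal/mol. That move has a median of +0.2 kcal/mol in its class (192 steps computed alike) and runs from -0.1 kcal/mol to +0.4 kcal/mol in eight of ten: this step lies at the lower edge of that span. A small median move, +0.2 kcal/mol: on a next step of this class computed alike allow for 0.3 kcal/mol around the barrier at B3LYP/def2-SVP with the median added: so near the sum came to the barrier at B3LYP-D3(BJ)/def2-SVP in eight of ten or more of these steps. For this step the sum is 49.5 kcal/mol and the barrier at B3LYP-D3(BJ)/def2-SVP 49.2 kcal/mol: 0.3 kcal/mol apart, within the allowance.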